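We begin with what the forecaster has in front of it: the structures, the bonds that change, the level, the medium and the question put to it. What it lacks is every number of the calculation. Let us stand where it stands and write the step on the board: `c1ccc(C[C:2]2=[CH:5][CH2:8]S[CH2:9]2)cc1>>c1ccc(C[c:2]2[cH:5][cH:8]s[cH:9]2)cc1.[H][H]`.

As drawn, from left to right, this step is a loss of dihydrogen from a five-membered ring (a 1,4-elimination across the ring).

Let us read the drawing slowly. The ring of the reactant has five members, four carbons and one sulfur. C2 carries the benzyl group and a double bond to C5. C8 and C9 stand on either side of the sulfur, and each bears one of the hydrogens that leave: H8 on C8 and H9 on C9. Two bonds break, H9-C9 and C8-H8, and one forms, H9-H8.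

From this drawing we can follow the forecaster's thinking. The forecaster pictured H9 and H8 drawn together above the ring in a single cyclic transition state. It reasoned that this step should be hard because two strong carbon-hydrogen bonds would have to stretch at once before the new bond between the hydrogens was well formed. The forecaster judged the benzyl group a remote spectator that should leave the barrier alone. It expected only slight help from the sulfur lone pair. From this weighing the forecaster guessed one figure for the barrier. The forecaster expected the breaking carbon-hydrogen bonds to be stretched past their normal length. It expected H9-H8 to be short already and close to the length in free dihydrogen. The forecaster concluded that breaking and making would both be under way with neither complete, and that the transition state would be central.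

Now we turn to the calculation, and we take the energies to begin with. For all that follows, unless something else is named, barriers are counted from the reactant at its lowest located minimum and given in electronic energy, in the gas phase, at ωB97M-V/def2-TZVP//B3LYP-D3(BJ)/def2-SVP. The equation on the board carries a 16.9 kcal/mol reaction energy at ωB97M-V/def2-TZVP//B3LYP-D3(BJ)/def2-SVP in the gas phase, in electronic energy, between the separate, relaxed molecules of the two sides. The climb to the saddle point comes out as a 64.0 kcal/mol barrier at ωB97M-V/def2-TZVP//B3LYP-D3(BJ)/def2-SVP in the gas phase, in electronic energy, above the reactant at its lowest located minimum. The blind forecast of 45.0 kcal/mol for the barrier in electronic energy above the reactant at its lowest located minimum at ωB97M-V/def2-TZVP//B3LYP-D3(BJ)/def2-SVP in the gas phase came out 19.0 kcal/mol too low.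

Let us leave the energies and go to the saddle point itself, taking one of the breaking bonds. The path opens with C8-H8 measuring 1.10 Å at the reactant end of the path, and the optimised saddle point has C8-H8 measuring 1.54 Å at the transition state. The forecast of 1.50 Å for C8-H8 came out 0.04 Å too short, which counts as a hit.

Across the sulfur, the partner bond shows H9-C9 measuring 1.10 Å at the reactant end of the path, and then H9-C9 measuring 1.54 Å at the transition state. H9-C9 at the transition state, 1.54 Å, and C8-H8, 1.54 Å, are about the same.

What about the new bond between the two hydrogens? At the saddle point we find H9-H8 measuring 1.03 Å at the transition state. The forecast of 0.98 Å for H9-H8 came out 0.05 Å too short, which counts as a hit. For the finished molecule of dihydrogen the path closes with H9-H8 measuring 0.76 Å at the product end of the path.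

Lengths are one view; let us add a second for the same atoms. For the next numbers, charges are IAO charges and bond orders are Wiberg bond orders in the IAO basis, at B3LYP-D3(BJ)/def2-SVP. The saddle point has H9-H8 with a bond order of 0.45 at the transition state, H9-C9 with a bond order of 0.45 and C8-H8 with a bond order of 0.45. Inside the ring, the carbon framework shows C9-C2 with a bond order of 1.25, C5-C8 with a bond order of 1.28 and C2-C5 with a bond order of 1.58.

What do the departing hydrogens carry? We set H9 with a charge of 0.15 e at the reactant end of the path beside H9 with a charge of 0.01 e at the transition state. On the other side of the sulfur we set H8 with a charge of 0.14 e at the reactant end of the path beside H8 with a charge of 0.00 e at the transition state. The carbons that give them up come next, with C9 with a charge of -0.32 e at the reactant end of the path beside C9 with a charge of -0.28 e at the transition state. Its counterpart has C8 with a charge of -0.31 e at the reactant end of the path beside C8 with a charge of -0.27 e at the transition state.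

How far has each bond come, then? H9-H8 has made 45% of its change in bond order. H9-C9 has made 52% of its change in bond order, and C8-H8 has made 52% of its change in bond order. The three forming and breaking bonds have made 50% of their change in bond order on average. Along the path C8-H8 and H9-C9 change together, and C8-H8 and H9-C9 are about equally far along at the transition state. The path has a single stage. As for the character of this saddle point, the blind forecast that the transition state would be central holds: this is a central transition state.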